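`N#Cc1cccc([C:1]#[N+:5][O-:6])c1.C/[CH:8]=[CH:4]/C=O`

Bonds to make: C1-C4 and O6-C8, both new, both joining the two reactants. Nothing is drawn as breaking outright. The rest is rearrangement of what is already there: C1-N5 is drawn triple in the reactant and double in the product, C4-C8 drops to a single bond, and N5-O6 is drawn single on both sides.

Who is who. In `N#Cc1cccc([C:1]#[N+:5][O-:6])c1` C1 carries the aryl ring, whose cyano group stands meta to it, and the chain runs from C1 through N5 to O6, with the positive formal charge on N5 and the negative one on O6. In `C/[CH:8]=[CH:4]/C=O` the double bond between C4 and C8 is drawn trans, with the aldehyde group on C4 and the methyl group on C8. C1 therefore ends up bonded to the carbon bearing the aldehyde group, and O6 to the carbon bearing the methyl group.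

The product `C[C@@H:8]1[O:6][N:5]=[C:1](c2cccc(C#N)c2)[C@H:4]1C=O` is a five-membered ring running C1, N5, O6, C8, C4 and back to C1. It keeps the aryl ring on C1, the aldehyde group on C4 and the methyl group on C8. The formal charges are gone from the drawing, O6 now has two single bonds, to N5 and C8, and C4 and C8 are drawn as stereocentres. The cyano group and the carbon-oxygen double bond of the aldehyde group are spectators, drawn the same on both sides.

At the transition state the reacting atoms form a ring of five atoms, and the aldehyde's carbonyl group is s-trans to the reacting C4-C8 double bond.

Open points, then. Does the path pass through an intermediate on the way to the ring? Where on the path does the transition state lie, and how high is it? Do the two new bonds change together, or one after the other?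

For all that comes next: the level is B3LYP-D3(BJ)/def2-SVP in the gas phase and the energies are given in electronic energy, unless something else is named; a barrier is counted from the complex of the two partners. Bond orders are Wiberg bond orders in the IAO basis.

On the stretch of the path where the bonds change, the things to look at are the two contacts between the partners, C1 to C4 and O6 to C8. 24% into the stretch of the path in which the bonds change, the electronic energy at B3LYP-D3(BJ)/def2-SVP in the gas phase stands at 13.5 kcal/mol above the complex of the two partners; C1-C4 is 2.40 Å long (bond order 0.14), O6-C8 is 2.33 Å long (0.15).

Next question: where is the top of the climb? The transition state lies at 39% of the stretch of the path in which the bonds change, and judged by how far the bond changes have come, the transition state is early. As for the overall form of the route to the ring, the path runs in one stage.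

How high is that top? The climb comes out as a barrier of 15.3 kcal/mol in electronic energy above the complex of the two partners at B3LYP-D3(BJ)/def2-SVP in the gas phase. Right beside it stands a barrier of 17.5 kcal/mol in electronic energy above the complex of the two partners at ωB97M-V/def2-TZVP//B3LYP-D3(BJ)/def2-SVP in the gas phase.

Now the pair of new bonds at the saddle point: which has come further? At the transition state, C1-C4 and O6-C8 are about equally far along. Each bond also has its own midpoint on the path: C1-C4 reaches half of its change at 53% of the stretch of the path in which the bonds change, and O6-C8 reaches half of its change at 56% of that stretch.

Toward the product end of the stretch, the same two contacts are the ones to read again, now as the ring bonds of the product. 96% into the stretch of the path in which the bonds change, the electronic energy at B3LYP-D3(BJ)/def2-SVP in the gas phase stands at 19.4 kcal/mol below the complex of the two partners; C1-C4 is 1.64 Å long (bond order 0.90), O6-C8 is 1.61 Å long (0.82).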